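`CCC[C:8]1=[CH:5][CH:2]=[C:6](C)[CH2:1][CH2:10]1.Cl[C:4]#[CH:11]`

The larger partner is built on a ring of six carbons. A propyl group sits on C8 and a methyl group on C6. The two ring carbons that give up hydrogen, C1 and C10, are bonded to each other; C1 stands next to C6 with its methyl group, and C10 next to C8 with its propyl group. Each of the two carries two hydrogens, of which one moves: H1 on C1, H10 on C10. The other partner is a chain of two carbons joined by a triple bond, with the chlorine on C4 and a hydrogen on C11. Drawn in full, the reaction is `CCC[C:8]1=[CH:5][CH:2]=[C:6](C)[CH2:1][CH2:10]1.Cl[C:4]#[CH:11]>>CCC[c:8]1[cH:5][cH:2][c:6](C)[cH:1][cH:10]1.Cl[CH:4]=[CH2:11]`.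

The step drawn here, read from left to right, is a transfer of two hydrogens from a cyclohexadiene to an alkyne, drawn as one step.

H1 moves from C1 to C11, and H10 moves from C10 to C4. So two bonds form, H1-C11 and H10-C4, and two break, H1-C1 and C10-H10. C1-C10 gains double-bond character. C11-C4 is drawn triple on the left and double on the right.

Energies and bond orders enter from here on. Unless something else is named, barriers are counted from the complex of the two partners and given in electronic energy, in the gas phase, at B3LYP-D3(BJ)/def2-SVP. The bond orders are of Wiberg's kind, in the IAO basis. The atoms to look at are H1, between C1 and C11, and H10, between C10 and C4. In the calculation, 5% of the way along the stretch of the path in which the bonds change, the electronic energy at B3LYP-D3(BJ)/def2-SVP in the gas phase lies 15.1 kcal/mol above the complex of the two partners; H1-C11 measures 1.92 Å (bond order 0.05), H10-C4 measures 1.92 Å (0.05), H1-C1 measures 1.10 Å (0.88), C10-H10 measures 1.10 Å (0.88).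

Where does the transition state lie? 44% of the stretch of the path in which the bonds change lies before the transition state.

How high is that point? The calculation arrives at a barrier that comes to 25.8 kcal/mol in electronic energy above the complex of the two partners at B3LYP-D3(BJ)/def2-SVP in the gas phase. Beside it stands a barrier that comes to 35.3 kcal/mol in electronic energy above the complex of the two partners at ωB97M-V/def2-TZVP//B3LYP-D3(BJ)/def2-SVP in the gas phase.

How far have the four bonds come at that point? At the transition state the four forming and breaking bonds stand, on average, at 31% of their change in bond order; under 40% counts as early and over 60% as late, so it is early; the per cent of the stretch measures something else, the place on the way.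

Do the two forming bonds, H10-C4 and H1-C11, change together or one after the other? Along the path H10-C4 and H1-C11 change together.

And the two breaking bonds, C10-H10 and H1-C1? Along the path C10-H10 and H1-C1 change together. Along the path the bonds change in one stage.

Now take C1 and C11 once more, with H1 between them, and C10 and C4, with H10 between them. On the computed path, 98% of the way along the stretch of the path in which the bonds change, the electronic energy at B3LYP-D3(BJ)/def2-SVP in the gas phase lies 33.5 kcal/mol below the complex of the two partners; H1-C11 measures 1.09 Å (bond order 0.90), H10-C4 measures 1.07 Å (0.87), H1-C1 measures 1.99 Å (0.03), C10-H10 measures 1.74 Å (0.06).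

From the point at 98% of that stretch the energy has 26.8 kcal/mol yet to fall to the minimum at the product end of the path. The step carries a -60.3 kcal/mol reaction energy in electronic energy between the minima at the two ends of the path at B3LYP-D3(BJ)/def2-SVP in the gas phase.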